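`[H]/N=[C:8](\C)[C:3](N)(NC)[C-:9]=[NH2+:4]`

Which bonds between C3, C8 and C9 have to be made and broken in `[H]/N=[C:8](\C)[C:3](N)(NC)[C-:9]=[NH2+:4]>>[H]/N=[C:8](C)/[C:9]([NH2:4])=[C:3](/N)NC`, and what does the barrier of this step come to?

A class here gathers steps in which the same bonds change; in this step a carbon-carbon bond forms, a carbon-carbon bond breaks, a carbon-carbon single bond becomes a double bond and a carbon-nitrogen double bond becomes a single bond; its fellow members are steps that start from one molecule, from a public data set, recomputed here. For the class it counts which bonds change and which of them share an atom, nothing else in the molecule; no member has more than 9 non-hydrogen atoms.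

The reactant is one neutral molecule built on C3, a saturated carbon with four neighbours: an amino group, a methylamino group, C8 and C9. C8 is an imine carbon: it carries a methyl group and a double bond to a nitrogen that bears one hydrogen. C9 carries a formal negative charge and no hydrogen, and it is double-bonded to N4, which holds two hydrogens and a formal positive charge. In the same step C9-C8 forms and C3-C8 breaks. C9-N4 drops to a single bond, and C3-C9 rises to a double bond. At the saddle point C3, C8 and C9 are the reacting atoms of a ring of three, and N4 lies outside it. The product carries no formal charges: C9 now bears C8, an amino group with N4 and a double bond to C3, and C3 bears that double bond with its amino and methylamino groups.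

B3LYP-D3(BJ)/def2-SVP, gas phase, for energies, geometries and harmonic frequencies alike; in this class one molecule passes through the saddle point, and both barriers count from the minimum at the reactant end of the path. At absolute zero the vibrations still hold energy, the zero-point energy; its change up to the saddle point corrects the electronic barrier. The electronic barrier of this step, 22.2 kcal/mol, becomes 20.5 kcal/mol with zero-point energy: the correction amounts to -1.7 kcal/mol. 114 steps of the class are counted: their median correction is -1.7 kcal/mol, and four of five run from -2.2 kcal/mol to -1.3 kcal/mol; this step's correction lies inside that range. An estimate for a further step of the class: its electronic barrier with 1.7 kcal/mol taken off, give or take 0.5 kcal/mol; at least four counted steps in five bear that out. 22.2 kcal/mol less 1.7 kcal/mol leaves 20.5 kcal/mol; computed: 20.5 kcal/mol; the gap, 0.0 kcal/mol, lies inside the margin.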